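The bonds in play lie on cobalt, in this allyl ether complex, a hydride holding its alkene side-on: `[CoH:5]<-1(<-[P:3](C)(C)C)(<-[C-]#[O+])(<-[C-]#[O+])<-[CH2:4]=[CH:1]1COc1c(C(c2cccnc2)=O)cc(cc1)Cl>>[Co:5]([C@@H:1](COc1c(cc(cc1)Cl)C(=O)c1cnccc1)[CH3:4])(<-[P:3](C)(C)C)(<-[C-]#[O+])<-[C-]#[O+]`. C4-H5 forms while Co5-H5 and Co5-C4 turn into an agostic contact. The step is a hydride shift from cobalt to the end carbon of a bound alkene. At the start Co5 holds trimethylphosphine and two carbon monoxide ligands. C1 carries the aryloxymethyl arm, whose ring holds a chlorine and a pyridyl ketone, and C4 is the unsubstituted end of the alkene. Both alkene carbons sit on cobalt at the start, and the drawing of the end keeps C1 on the metal as a secondary alkyl, with C4 a methyl group carrying H5. Structures and energies rest on OrbMol v2, a neural network potential; OrbMol v2 imitates ωB97M-V/def2-TZVPD, and a small network taught at this level on similar steps corrected both geometries and energies. The complex was computed as a singlet at all three points.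

The forecaster saw the structures, the type of step, the method and a remark on the start, and no number. The forecaster read the start as a saturated cobalt hydride, with H5 axial and the alkene equatorial among the carbonyls, a placement it judged good for back-donation and poor for delivering H5 to C4. It reasoned that the alkene had to turn about its bond to the metal, and that the lost back-donation, already scarce beside the strongly accepting carbonyls, belonged in the climb. It expected the electron-rich phosphine to polarise the hydride, help it migrate and support the electron-poor alkyl that formed. It judged that the arm on C1 added a small penalty from crowding, while the ether oxygen, ketone, pyridine ring and chlorine counted for little. The forecaster expected an unsaturated alkyl, probably eased by an agostic contact from the new C4-H5 bond, and it reasoned that the step ran mildly uphill or near neutral through a fairly late, compact saddle point. It also reasoned that H5 stayed near cobalt at that saddle point, with Co5-H5 stretched only modestly and C4-H5 long but clearly forming.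

Gas-phase electronic energy is meant, counted from the starting form. The step carries a 10.1 kcal/mol barrier. A single starting conformer stands behind the barrier. The end lies at 0.5 kcal/mol against the start, which counts as level. The guess for the barrier, 14.0 kcal/mol, was 3.9 kcal/mol too high. Electronic energies hold no zero-point energy, while a hydrogen moves in this step.

Length by length, the hydrogen leaves the metal for the carbon. In the starting form Co5-H5 is 1.46 Å, at the top of the barrier 1.49 Å, in the final form 1.77 Å. On Co5-H5 at the saddle the forecaster named 1.53 Å, which is 0.04 Å too long. At the top of the barrier C4-H5 is 1.67 Å, in the final form 1.16 Å. The guess of 1.62 Å for C4-H5 at the saddle point proved 0.05 Å too short. The former alkene carries the other half of the change. In the starting form C1-C4 is 1.40 Å, at the top of the barrier 1.40 Å, in the final form 1.50 Å, and Co5-C1 is 2.05 Å at the top of the barrier and 1.95 Å in the final form. Co5-C4 runs from 2.05 Å in the starting form to 2.10 Å at the top of the barrier and to 2.22 Å in the final form. By these lengths the saddle point comes earlier than the fairly late one the forecaster expected. At the top of the barrier the angle Co5-H5-C4 comes to 83°, and the angle C1-Co5-H5 measures 88° at the top of the barrier. At the start the alkene lies across the line from Co5 to H5, and at the transition state it is still partly turned.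

The cobalt keeps its phosphine and both carbonyls throughout, and C1 stays bonded to it. On Co5, P3 starts opposite H5, and at the end it stands beside H5. At the end H5 and C4 are held by Co5 in an agostic contact, which the drawing omits. The ether, the ketone, the pyridine ring and the chlorine stay as drawn. Forms with the ligands rearranged were not computed, and no other reactive group of the molecule was tested. The other steps of the cycle were not computed. The drawing fixed which carbon ends on cobalt, and the calculation did not choose it.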